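Which groups sit on or next to the reacting atoms of `C[Si](C)(C)[C:9]#[N+:3][O-:2].COC(=O)[C:8]#[C:7]C(F)(F)F>>COC(=O)[c:8]1[o:2][n:3][c:9]([Si](C)(C)C)[c:7]1C(F)(F)F`?

The step drawn here, read from left to right, is a 1,3-dipolar cycloaddition of a nitrile oxide to an alkyne.

The nitrile oxide carries a trimethylsilyl group on C9, and silicon is the one neighbour of C9 apart from N3. C9 is triple-bonded to N3. N3 holds a formal positive charge and is singly bonded to O2, which holds a formal negative charge.

What stands at the two ends of the alkyne? C8 bears the carbonyl carbon of a methyl ester group, and C7 bears a trifluoromethyl group. The two alkyne carbons are joined by a triple bond and carry no hydrogen.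

Which bonds are new on the product side? Two bonds form, each joining an end of the nitrile oxide to an end of the alkyne. C9-C7 links the carbon bearing silicon to the carbon bearing the trifluoromethyl group. O2-C8 links the oxygen to the carbon bearing the ester group.

What is gone from the drawing? No atom leaves a partner, and no bond is drawn as broken. The product side shows no triple bond, and the carbon-nitrogen and carbon-carbon pairs that held one now stand joined within a ring. The formal charges on N3 and O2 are gone as well.

What is the product, then? It is one neutral molecule, an isoxazole, with a five-membered ring that runs from O2 to N3, C9, C7 and C8 and closes back on O2. Each of its three ring carbons carries a substituent, and no ring atom bears a hydrogen.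

One set of geometries, optimised at B3LYP-D3(BJ)/def2-SVP, serves both levels; electronic energies in the gas phase are used throughout; a reaction energy is the difference between the separate, relaxed molecules of the two sides. At M06-2X/def2-TZVP this step's reaction energy is -71.4 kcal/mol; at ωB97M-V/def2-TZVP it is -75.7 kcal/mol: a shift of -4.3 kcal/mol. Among the 231 steps counted for this class, the shift has a median of -4.8 kcal/mol, eight of ten from -5.4 kcal/mol to -3.9 kcal/mol; this step, one of those counted, lies inside that span. With a further step of this class in hand, take 4.8 kcal/mol off the value at M06-2X/def2-TZVP, and the result estimates that step's reaction energy at ωB97M-V/def2-TZVP, give or take 0.9 kcal/mol, that span's farthest reach from its median; what the margin covers is the shift's spread among the counted steps, not the error of either level. For this step the rule yields -71.4 kcal/mol less 4.8 kcal/mol, that is -76.2 kcal/mol; at ωB97M-V/def2-TZVP the calculation gives -75.7 kcal/mol, 0.5 kcal/mol away, inside the margin.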